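`C/[CH:1]=[N+:4](/C)[O-:2].C/[CH:7]=[N:5]/C`

Trust nothing yet but the drawing. In one molecule, C1 carries a methyl group and a hydrogen and is double-bonded to N4. N4 carries a methyl group of its own and a formal positive charge, and it is joined to O2, which carries a formal negative charge. In the other molecule, C7 carries a methyl group and a hydrogen and is double-bonded to N5, and N5 carries a methyl group and no formal charge. O2 alone has no group on it beyond N4. The whole change as drawn is `C/[CH:1]=[N+:4](/C)[O-:2].C/[CH:7]=[N:5]/C>>C[C@H:1]1[N:4](C)[O:2][N:5](C)[C@@H:7]1C`.

The step drawn here, read from left to right, is a 1,3-dipolar cycloaddition of a nitrone to an imine. This way round is computed here as a rival to the other one; whether partners of these two kinds take it in an experiment is not said here.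

Now read the two sides of the drawing against each other. C1 is joined to C7 on the right, and O2 is joined to N5. Two bonds form, so the right-hand side holds a ring of five atoms. That ring runs through C1, N4, O2, N5 and C7. C1-N4 drops to a single bond, and so does C7-N5. The formal charges on N4 and O2 are gone on the right, and C1 and C7 each end up with four different neighbours. The calculation follows the endo shape of the transition state, in which the methyl group on C7, the imine's carbon, points to the side of the dipole's middle atom, N4.

Two conventions need stating. The level is B3LYP-D3(BJ)/def2-SVP in the gas phase and the energies are given in electronic energy, unless something else is named; a barrier is counted from the complex of the two partners. For the bonds, the bond orders are of Wiberg's kind, in the IAO basis.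

The pairs to watch are C1 with C7 and O2 with N5. What do C1-C7 and O2-N5 show at a point on the way up? At 24% of the stretch of the path in which the bonds change the electronic energy at B3LYP-D3(BJ)/def2-SVP in the gas phase is 21.3 kcal/mol above the complex of the two partners, with C1-C7 at 2.30 Å (bond order 0.17), O2-N5 at 2.34 Å (0.12).

Now the saddle point itself. Where does the transition state lie? The transition state comes at 51% of the stretch of the path in which the bonds change. How high does it stand? The calculation gives a 30.2 kcal/mol barrier in electronic energy above the complex of the two partners at B3LYP-D3(BJ)/def2-SVP in the gas phase, and beside it a 34.1 kcal/mol barrier in electronic energy above the complex of the two partners at ωB97M-V/def2-TZVP//B3LYP-D3(BJ)/def2-SVP in the gas phase. How far have the bond changes come there? Judged by how far the bond changes have come at the transition state, 48% on average (under 40% early, over 60% late), the transition state is central; the per cent of the stretch says where it lies on the way, which is another measure. Along the path the bonds change in one stage.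

Beyond the saddle point, what do C1-C7 and O2-N5 show? At 75% of the stretch of the path in which the bonds change the electronic energy at B3LYP-D3(BJ)/def2-SVP in the gas phase is 25.2 kcal/mol above the complex of the two partners, with C1-C7 at 1.64 Å (bond order 0.85), O2-N5 at 1.92 Å (0.59). At 75% of that stretch the path is not yet at its end: the energy there lies 11.2 kcal/mol above the minimum at the product end of the path. The calculation finds a reaction energy in electronic energy between the minima at the two ends of the path at B3LYP-D3(BJ)/def2-SVP in the gas phase that comes to 14.0 kcal/mol.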